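Student: Which bonds change in this step, and what margin do I keep when I carry its numbers to a further step of the same kind?

Tutor: Take the drawing first, `C[C:1](C(C#N)C#N)([CH3:6])[N+:4](C)(C)[O-:8]>>C[C:1](C(C#N)C#N)=[CH2:6].C[N:4](C)[OH:8]`, and look at the groups on its reacting atoms. As drawn, from left to right, this step is a Cope elimination. The reactant is an amine oxide. Its nitrogen N4 has the formal positive charge and carries two methyl groups, O8 and C1. O8 is bonded to N4 alone and has the formal negative charge. C1 carries four groups: N4, the methyl carbon C6 with H6 among its hydrogens, a further methyl group, and a carbon bearing one hydrogen and two cyano groups. On the product side stand two neutral molecules. One, `[CH2:6]=[C:1](C)C(C#N)C#N`, is an alkene whose double bond joins C1 to C6, with the methyl group and the carbon with two cyano groups on C1. The other, `C[N:4](C)[OH:8]`, is a hydroxylamine: N4 bears two methyl groups and O8, and O8 bears the former H6. H6-C6 breaks and C1-N4 breaks. H6-O8 forms, with H6 passing from C6 to O8. C6-C1 rises to a double bond.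

By reaction energy is meant the difference between the separate, relaxed molecules of the two sides; all energies are electronic energies in the gas phase; the geometries come from B3LYP-D3(BJ)/def2-SVP and stay the same at both levels. This step's reaction energy is 8.4 kcal/mol at B3LYP-D3(BJ)/def2-SVP and 3.6 kcal/mol at B3LYP-D3(BJ)/def2-TZVP: the reaction energy shifts by -4.8 kcal/mol. In this class, with 81 steps counted, the shift has its median at -3.1 kcal/mol; -4.4 kcal/mol to -2.0 kcal/mol holds eight of ten; this step, not one of those counted, lies under that span. On a further step of the class, take 3.1 kcal/mol off its reaction energy at B3LYP-D3(BJ)/def2-SVP to estimate the one at B3LYP-D3(BJ)/def2-TZVP, allowing 1.3 kcal/mol, as far as that span reaches from the median; such a margin covers the move from one level to the other and says nothing of the error left at the second. For this step the rule yields 8.4 kcal/mol less 3.1 kcal/mol, that is 5.3 kcal/mol; the calculation at B3LYP-D3(BJ)/def2-TZVP has 3.6 kcal/mol, a gap of 1.7 kcal/mol, outside the margin; the rule aside, 4.8 kcal/mol separates the value at B3LYP-D3(BJ)/def2-SVP from the value at B3LYP-D3(BJ)/def2-TZVP.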